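`CC(=O)c1ccc([C@@H:1]2[CH:4]=[CH:8][CH2:9][S:3]2(=O)=O)cc1`

Two bonds have to break here, C1-S3 and C9-S3, and nothing new is joined to anything. The carbon skeleton has to be rewritten as well. C1-C4 rises to a double bond. C8-C9 rises to a double bond. C4-C8 drops to a single bond.

Now the molecule itself. The starting material, `CC(=O)c1ccc([C@@H:1]2[CH:4]=[CH:8][CH2:9][S:3]2(=O)=O)cc1`, is a five-membered ring of four carbons and one sulfur, and that sulfur carries two oxygens. C1 and C9 are the two ring carbons bonded to S3, while C4 and C8 share the double bond of the ring. C1 also carries the only substituent, a benzene ring with an acetyl group in the para position. C9 is a plain methylene carbon. No bond of the benzene ring or the acetyl group is among those that change.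

On the other side of the arrow stand the diene `[CH2:9]=[CH:8]/[CH:4]=[CH:1]/c1ccc(C(C)=O)cc1` and `O=S=O`. The sulfur atom keeps both its oxygens and leaves the carbons behind. The four carbons C1, C4, C8 and C9 stay joined in the same sequence, now as an open chain. In the ring the double bond sits in the middle of that sequence, between C4 and C8. In the diene there are two double bonds, one at each end of the sequence. With every reacting atom labelled, the step is `CC(=O)c1ccc([C@@H:1]2[CH:4]=[CH:8][CH2:9][S:3]2(=O)=O)cc1>>CC(=O)c1ccc(/[CH:1]=[CH:4]/[CH:8]=[CH2:9])cc1.O=[S:3]=O`.

The step drawn here, read from left to right, is a cheletropic loss of sulfur dioxide from a 3-sulfolene to a diene.

Reading this as somebody who plans syntheses, I want plain answers to a few things. How high is the barrier? Where on the path does the transition state lie? Is there a resting place on the way? And do the two carbon-sulfur bonds go together or one after the other?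

For the numbers to come, the level is B3LYP-D3(BJ)/def2-SVP in the gas phase and the energies are given in electronic energy, unless something else is named; a barrier is counted from the minimum at the reactant end of the path. For the bonds, by bond order is meant the Wiberg bond order in the IAO basis.

Start from the reactant end and keep an eye on the pair of carbon-sulfur bonds that tie the sulfur atom into the ring. Both have to go for the sulfur dioxide to leave. The pass is the place to look at them.

In the calculation, at 48% of the stretch of the path in which the bonds change the electronic energy at B3LYP-D3(BJ)/def2-SVP in the gas phase is 15.6 kcal/mol above the minimum at the reactant end of the path, with C1-S3 at 2.42 Å (bond order 0.28), C9-S3 at 2.21 Å (0.41). The transition state lies at 48% of the stretch of the path in which the bonds change, and judged by how far the bond changes have come, the transition state is central.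

The price of getting over that pass is a 15.6 kcal/mol barrier in electronic energy above the minimum at the reactant end of the path at B3LYP-D3(BJ)/def2-SVP in the gas phase. A second computed figure stands beside it, a 29.4 kcal/mol barrier in electronic energy above the minimum at the reactant end of the path at ωB97M-V/def2-TZVP//B3LYP-D3(BJ)/def2-SVP in the gas phase.

Now each of the two bonds on its own, over the whole stretch. C1-S3 reaches half of its change at 40% of the stretch of the path in which the bonds change, and C9-S3 reaches half of its change at 50% of that stretch.

Does the molecule stop anywhere between the two ends, at an intermediate? The path runs in one stage.

On the far side of the pass, the same two bonds are the thing to look at again, the links between the sulfur atom and the four-carbon chain.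

On the computed path, at 99% of the stretch of the path in which the bonds change the electronic energy at B3LYP-D3(BJ)/def2-SVP in the gas phase is 4.3 kcal/mol above the minimum at the reactant end of the path, with C1-S3 at 2.84 Å (bond order 0.05), C9-S3 at 2.91 Å (0.05). At 99% of that stretch the path is not yet at its end: the energy there lies 6.6 kcal/mol above the minimum at the product end of the path. The whole step carries a reaction energy of -2.3 kcal/mol in electronic energy between the minima at the two ends of the path at B3LYP-D3(BJ)/def2-SVP in the gas phase. For steps of this kind the more reliable ωB97M-V/def2-TZVP puts the reaction energy about 13 kcal/mol higher than B3LYP-D3(BJ)/def2-SVP does, which would make it about +11 kcal/mol for this step. In electronic energy the step is therefore uphill, not downhill.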